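Question: which bonds change in the step below, what does each reacting atom bear on either side of it, and what barrier does the calculation give?

In the reaction as drawn, `CCC[C:7](=O)[N:1](C)/[C:6](C)=[N:4]/CC>>CCC[C:7](=O)[N:4](CC)/[C:6](C)=[N:1]/C`, N1 of the reactant bears a methyl group and the butanoyl group, whose carbonyl carbon is C7, while N4 bears an ethyl group. C6 stands between the two nitrogens and carries a methyl group of its own.

The step drawn here, read from left to right, is a 1,3-shift of an acyl group between the two nitrogens of an amidine.

The reactant is a neutral open chain. C7 holds its carbonyl oxygen and a propyl chain and is bonded to N1; N1 is joined to C6 by a single bond, and C6 is joined to N4 by a double bond. N1 thus has three single bonds, to C7, to its methyl carbon and to C6, and N4 has a double bond to C6 and a single bond to the ethyl group. The four reacting atoms form a chain in the sequence C7, N1, C6, N4, which places N4 three bonds from C7 in the reactant.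

In the step, C7-N4 forms and C7-N1 breaks. N1-C6 rises to a double bond and C6-N4 drops to a single bond. No hydrogen changes place, and the carbonyl oxygen, the propyl chain and the three alkyl groups on C6, N1 and N4 stay on the atoms that bear them in the reactant. In the product, N4 bears the butanoyl group beside its ethyl group, and N1 bears its methyl group and the new double bond to C6.

On geometries from B3LYP-D3(BJ)/def2-SVP throughout: electronic energies in the gas phase, with barriers from the reactant at its lowest located minimum. This step's barrier is 31.1 kcal/mol at B3LYP/def2-SVP and 30.3 kcal/mol at B3LYP-D3(BJ)/def2-SVP: it moves by -0.8 kcal/mol. The class's own record, 49 steps computed alike: a median move of +0.1 kcal/mol, eight of ten from -0.8 kcal/mol to +0.8 kcal/mol: this step lies at the lower edge of that span. Between B3LYP/def2-SVP and B3LYP-D3(BJ)/def2-SVP the class's median move is small, +0.1 kcal/mol: on a next step of this class computed alike it is the allowance that counts: 0.9 kcal/mol around the barrier at B3LYP/def2-SVP with the median added, as in eight of ten or more of these steps. For this step too the sum came within the allowance: 31.2 kcal/mol, 0.9 kcal/mol from its barrier at B3LYP-D3(BJ)/def2-SVP; without the median added the miss is 0.8 kcal/mol; this step is itself among the 49 steps counted.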